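`COC/[CH:9]=[N+:3]1/CCC(=O)[N-:4]1.C[CH:5]=[O:8]`

Two bonds have to be made in this step, C9-C5 and N4-O8, and no bond is drawn as broken: `COC/[CH:9]=[N+:3]1/CCC(=O)[N-:4]1.C[CH:5]=[O:8]>>COC[C@H:9]1[N:3]2CCC(=O)[N:4]2[O:8][C@H:5]1C`. On the left, C9 carries a methoxymethyl group and a hydrogen and stands in a double bond to N3, which bears the formal positive charge. N3 is bonded to N4, which bears the formal negative charge and also the carbonyl group of the ring. The ring of `COC/[CH:9]=[N+:3]1/CCC(=O)[N-:4]1` has five members: two nitrogens, two methylene carbons and a carbonyl carbon. In the partner `C[CH:5]=[O:8]`, C5 carries a methyl group and a hydrogen and stands in a double bond to O8. C9-C5 joins two carbons, and N4-O8 joins a nitrogen to an oxygen. C9-N3 drops to a single bond. C5-O8 drops to a single bond. On the right, C9, N3, N4, O8 and C5 are linked in a new ring, the product carries no formal charges, and N3 and N4 are still bonded to each other.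

The step drawn here, read from left to right, is a 1,3-dipolar cycloaddition of an azomethine imine to a carbonyl group. This way round is one of two ways in which these two partners could add; calculation alone does not settle which way such partners take in an experiment.

For all that comes now, unless something else is named, an energy here is an electronic energy at B3LYP-D3(BJ)/def2-SVP in the gas phase and a barrier is counted from the complex of the two partners. Throughout, bond orders are Wiberg bond orders in the IAO basis. The atoms to watch are the pairs C9 with C5 and N4 with O8: once 3% of the stretch of the path in which the bonds change lies behind, the electronic energy at B3LYP-D3(BJ)/def2-SVP in the gas phase has come to 11.4 kcal/mol above the complex of the two partners; C9-C5 measures 2.62 Å (bond order 0.07), N4-O8 measures 2.59 Å (0.03).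

Do C9-C5 and N4-O8 change together, or one after the other? Along the path N4-O8 lags behind C9-C5. The path runs in two stages through a single transition state, with no minimum between them.

Again the eye goes to C9 with C5 and to N4 with O8: once 50% of the stretch of the path in which the bonds change lies behind, the electronic energy at B3LYP-D3(BJ)/def2-SVP in the gas phase has come to 28.2 kcal/mol above the complex of the two partners; C9-C5 measures 1.97 Å (bond order 0.45), N4-O8 measures 2.24 Å (0.19). At 50% of that stretch the path is not yet at its end: the energy there lies 2.3 kcal/mol above the minimum at the product end of the path. The calculation gives a reaction energy of 25.9 kcal/mol at B3LYP-D3(BJ)/def2-SVP in the gas phase, in electronic energy, between the minima at the two ends of the path.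

Where, then, does the transition state lie? The transition state comes at 65% of the stretch of the path in which the bonds change.

How far have the two forming bonds come there? The two forming bonds have made 57% of their change in bond order at the transition state, on average: by that measure (under 40% early, over 60% late) it is central; where it lies on the way, in per cent of the stretch, is another measure.

And how high does the transition state stand? The climb to it comes out as a barrier of 30.3 kcal/mol at B3LYP-D3(BJ)/def2-SVP in the gas phase, in electronic energy, above the complex of the two partners, with a barrier of 31.8 kcal/mol at ωB97M-V/def2-TZVP//B3LYP-D3(BJ)/def2-SVP in the gas phase, in electronic energy, above the complex of the two partners beside it.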